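Let us begin with what the forecaster had in front of it: the structures, the bonds that change, the level and the medium, and none of the numbers of the calculation. We write the step on the board: `O=S(=O)(N)[c:3]1[cH:5][c:9](ccc1)NCc1ccc(cc1)OCc1ccc(cc1)F.[CH3:2]>>[C:3]1(S(=O)(N)=O)[C@H:5]([CH3:2])[C:9](NCc2ccc(cc2)OCc2ccc(F)cc2)C=CC=1`. The change drawn is an attack of a small carbon radical on a ring carbon of a six-membered aromatic ring.

Reading the labels, we see that C3 carries the sulfonamide group and C9 carries the secondary amino group. C5 is the ring carbon between them, with its one hydrogen, and C2 is the carbon of the methyl radical. One bond forms, C5-C2, and none breaks as drawn. C9-C5 and C3-C5 drop to single bonds in the product, where C9 is drawn as the radical carbon.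

Now let us retell the forecaster's reasoning. It reasoned that spin in the adduct would be shared over C3, C9 and the carbon para to C5. The forecaster argued that the amino group on C9 would donate its lone pair into the radical centre. It expected the sulfonamide group on C3 to withdraw, and it thought the adduct would gain a mild push-pull stabilisation. The forecaster thought the amino group would also raise the electron density at C5. It assumed that the methyl would approach perpendicular to the ring plane and that the flanking substituents would matter only slightly. The forecaster concluded that the barrier should lie slightly below its figure for plain benzene. It reasoned that the new bond would only partly repay the lost ring delocalisation, so it expected an early transition state with C5-C2 long there, but that inference is mistaken, since by Hammond's postulate an uphill step would point to a late transition state.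

Turning to the calculation, the measure is gas-phase electronic energy, from the isolated molecules. Energies and geometries stem from the neural network potential OrbMol v2.

Over this addition we find a barrier that comes to 4.9 kcal/mol. The blind guess of 7.5 kcal/mol for the barrier turned out 2.6 kcal/mol too high. For the step as a whole we have a reaction energy of -24.7 kcal/mol between the isolated, relaxed molecules of the two sides. At this level the step is downhill, so the guess that the new bond would only partly repay the lost delocalisation turned out wrong. The barrier belongs to one starting conformer.

Let us look at the two ring bonds at C5. We read C9-C5 at 1.39 Å in the path's first minimum and C3-C5 at 1.38 Å at the reactant end. Beside these pictures we set C9-C5 at 1.42 Å in the transition structure and C3-C5 at 1.40 Å in the transition structure. The third picture has C9-C5 at 1.50 Å in the path's last minimum and C3-C5 at 1.50 Å at the path's product end.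

Now we come to the bond that forms, which shows a C5-C2 length of 1.55 Å at the end of the path. For the remaining picture we have C5-C2 at 2.23 Å at the saddle point. The forecast of 2.28 Å for C5-C2 turned out 0.05 Å too long. The potential was fitted to ωB97M-V with def2-TZVPD. A correction fitted to DFT on steps of this kind raised the energy of the separated reactants by four tenths of a kcal/mol.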